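What exactly changes in this step, atom by atom?

Here is the step as drawn: `COc1ccccc1[C:7](=O)[O:6]/[CH:5]=[N:8]/C>>COc1ccccc1[C:7](=O)[N:8](C)[CH:5]=[O:6]`.

As drawn, from left to right, this step is a Mumm rearrangement.

Start with the groups on the reacting atoms. C7 is a carbonyl carbon, and it carries a benzene ring with a methoxy group on the ring carbon next to the point of attachment. Its single bond to O6 links it to C5, a carbon with one hydrogen. C5 is double-bonded to N8, and N8 bears a methyl group.

The N8-C7 bond forms, and the O6-C7 bond breaks. In the same step, C5-O6 rises to a double bond and C5-N8 drops to a single bond. In the product, N8 has three carbon neighbours: C7, C5 and the methyl carbon. C5 there is a formyl carbon, and C7 is the carbonyl carbon of an amide.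

Each barrier stands above the reactant at its lowest located minimum; the geometries are those optimised in the gas phase, and a solvent model enters by single-point energies on them; the barriers told here are electronic energies, all at B3LYP-D3(BJ)/def2-SVP.

This step has a barrier of 23.6 kcal/mol in a conductor-like polarizable continuum model of acetonitrile and one of 22.7 kcal/mol in the SMD (solvation model based on density) continuum model of acetonitrile, and the shift is -0.9 kcal/mol.

In the class as counted, 155 steps, the median shift of the barrier is -0.5 kcal/mol; eight of ten lie between -0.8 kcal/mol and -0.3 kcal/mol; this step belongs to those counted and lies below that span.

When a further step of the class is taken up, take 0.5 kcal/mol off the value in the conductor-like model of acetonitrile, and the result estimates that step's barrier in the SMD model of acetonitrile; the margin on that is 0.3 kcal/mol, the farthest that the span runs from its median; what the margin covers is the shift's spread among the counted steps, not a model's error; the margin of this class is larger than half of its median shift (0.3 kcal/mol against 0.5 kcal/mol): in eight of ten counted steps the barrier shifts the same way, by -0.8 kcal/mol at one end and -0.3 kcal/mol at the other.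

On the present step 23.6 kcal/mol less 0.5 kcal/mol comes out at 23.1 kcal/mol, and the calculation in the SMD model of acetonitrile has 22.7 kcal/mol; the two lie 0.4 kcal/mol apart, outside the margin; without the 0.5 kcal/mol of the rule the gap is 0.9 kcal/mol.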